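The step runs as follows: `[RhH2+:6]<-1<-2(<-[CH:7](OC(N3[C@@H]4[C@H]([C@@H](CC4)C(OCc4ccccc4)=O)CC3=[O:8])=O)=[CH2:3]1)(<-[P:4](C)(C)c1c([P:1]2(C)C)cccc1)<-[OH:5]C>>[RhH+:6]<-1(<-[P:4](c2c([P:1]1(C)C)cccc2)(C)C)([C@@H:7](OC(=O)N1[C@H]2CC[C@H]([C@@H]2CC1=[O:8])C(OCc1ccccc1)=O)[CH3:3])<-[OH:5]C`. At the far end stands a benzyl ester on a cyclopentane ring, and that ring is fused to a lactam whose carbonyl oxygen is O8. The lactam nitrogen carries a carbamate, and the carbamate oxygen leads to C7, the inner carbon of a vinyl group that ends in C3. The vinyl carbons C7 and C3 lie side-on at Rh6, which also carries H6 and a second hydride. The ligands of Rh6 at the start include bis(dimethylphosphino)benzene and methanol; P1 and P4 are the phosphorus atoms, and H5 is the hydroxyl hydrogen of the methanol. What happens here is an insertion of an alkene into one rhodium-hydrogen bond of a cationic dihydride. The whole is a singly charged cation, computed without a counterion. The source of both geometries and energies is the neural network potential OrbMol v2. One arrangement of the ligands was computed.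

The forecast was made blind, with the drawing, the type of step and a note on the start before it, and no number. It took the metal for a cationic rhodium centre held by a rigid, strongly donating diphosphine, with the methanol weakly attached and the second hydride as a spectator. It reasoned that such a dihydride would hold an electron-rich alkene only modestly and that phosphorus opposite a hydride or the alkene would weaken those bonds further, leaving H6 hydridic, loosely held and ready for an early, low saddle point. It sent H6 to the terminal carbon C3 and kept C7 on rhodium, judging that the carbamate oxygen polarised the alkene and stabilised the alkyl carbon it bore. The bicyclic lactam seemed remote from the changing bonds, with a mainly steric role and perhaps a weak carbonyl contact with the metal. Only a slip of the alkene and a small stretch of the metal-hydrogen bond seemed necessary, which set its barrier estimate. It judged the trade of a weak side-on bond and a metal-hydrogen bond for strong carbon-hydrogen and metal-carbon sigma bonds favourable, although the product kept a partly filled open site.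

The calculation then followed the step from the drawn start to the drawn end. OrbMol v2 imitates ωB97M-V/def2-TZVPD; a small network taught at that level on like steps corrected the electronic energies. Zero-point energy is not part of the electronic energies, while a hydrogen moves in this step. Counting starts at the first minimum, in gas-phase electronic energy. The step climbs over a 1.8 kcal/mol barrier. A single initial conformer lies behind the barrier. The forecast of 7.0 kcal/mol for the barrier turned out 5.2 kcal/mol too high. The second minimum sits 6.1 kcal/mol below the first, which leaves a return barrier of 7.9 kcal/mol. The guess for the end minus the start, -13.0 kcal/mol, turned out 6.9 kcal/mol too low. In one direction, forward or back, the barrier lies near the method's error.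

The geometry follows the same path. The alkene starts lined up with the bond from Rh6 to H6, so no turn is in the barrier. C3-H6 forms while Rh6-H6 and Rh6-C3 turn into an agostic contact. At the saddle point Rh6-H6 measures 1.62 Å; it is 1.58 Å at the start and 1.90 Å at the end. The guess for Rh6-H6 in the transition structure, 1.67 Å, lay 0.05 Å too long. C3-H6 is 1.17 Å at the end. The saddle-point length of C3-H6 is left out, as the method fixes it less well. At the end H6 and C3 are held by Rh6 in an agostic contact, which the drawing does not show. Rh6-C3 is 2.29 Å at the start, 2.23 Å at the saddle point and 2.34 Å at the end. C7-C3 goes from 1.36 Å through 1.41 Å at the transition state to 1.49 Å. Rh6-C7 moves from 2.14 Å at the saddle point to 2.04 Å at the end. At the saddle point the angle C7-Rh6-H6 comes to about 85°; it is about 100° at the start and 68° at the end. Within the chelate, Rh6-P4 moves from 2.37 Å through 2.33 Å in the transition state to 2.23 Å, and Rh6-P1 passes from 2.25 Å at the start to 2.29 Å in the transition structure and to 2.35 Å at the end. Away from the metal, the distance H5···O8 goes from 1.9 Å at the start to 1.9 Å in the transition state and to 1.8 Å at the end.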